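I start with the drawing: `C[N+:5](=[CH2:2])[N-:8]C(=O)C(F)(F)F.C1COC([C:9]#[CH:6])O1>>C[N:5]1[CH2:2][C:9](C2OCCO2)=[CH:6][N:8]1C(=O)C(F)(F)F`. C2 is a methylene end, double-bonded to N5. N5 carries a methyl group and a positive formal charge. N8 sits next to N5, with a negative formal charge and a carbonyl group that ends in a trifluoromethyl group. On the other partner, C9 carries a five-membered ring with two oxygens, joined through the ring carbon that stands between them. C6 is the open end of the triple bond and bears one hydrogen.

Now the bonds. Two bonds form: C2-C9 and N8-C6. C2-N5 drops to a single bond. C9-C6 is drawn triple on the left and double on the right. The product as drawn holds a new five-membered ring with two neighbouring nitrogens.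

As drawn, from left to right, this step is a 1,3-dipolar cycloaddition of an azomethine imine to an alkyne.

The saddle point and the minima on both sides were optimised at B3LYP-D3(BJ)/def2-SVP. Every other level is a single point on those geometries. How high is this saddle point? How far does that number differ from level to level? I need a convention before any energy: unless something else is named, barriers are counted from the complex of the two partners and given in electronic energy, in the gas phase, at B3LYP-D3(BJ)/def2-SVP.

I begin at the geometry's own level, where the saddle point has a barrier of 10.6 kcal/mol above the complex of the two partners, in electronic energy at B3LYP-D3(BJ)/def2-SVP in the gas phase. Now I change the basis set alone. That gives a barrier of 10.3 kcal/mol above the complex of the two partners, in electronic energy at B3LYP-D3(BJ)/6-31G(d)//B3LYP-D3(BJ)/def2-SVP in the gas phase. I stay on that basis set and change the functional. The saddle point now has a barrier of 13.1 kcal/mol above the complex of the two partners, in electronic energy at M06-2X/6-31G(d)//B3LYP-D3(BJ)/def2-SVP in the gas phase. A third functional comes next, on the starting basis set. I get a barrier of 12.5 kcal/mol above the complex of the two partners, in electronic energy at ωB97X-D/def2-SVP//B3LYP-D3(BJ)/def2-SVP in the gas phase. I keep that functional and change the basis set once again. This gives a barrier of 14.5 kcal/mol above the complex of the two partners, in electronic energy at ωB97X-D/def2-TZVP//B3LYP-D3(BJ)/def2-SVP in the gas phase.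

Now the two ends of the path, in the same order of levels. I start from a -57.7 kcal/mol reaction energy between the minima at the two ends of the path, in electronic energy at B3LYP-D3(BJ)/def2-SVP in the gas phase. The changed basis set gives a -57.2 kcal/mol reaction energy between the minima at the two ends of the path, in electronic energy at B3LYP-D3(BJ)/6-31G(d)//B3LYP-D3(BJ)/def2-SVP in the gas phase. The second functional gives a -59.7 kcal/mol reaction energy between the minima at the two ends of the path, in electronic energy at M06-2X/6-31G(d)//B3LYP-D3(BJ)/def2-SVP in the gas phase. The third functional gives a -64.6 kcal/mol reaction energy between the minima at the two ends of the path, in electronic energy at ωB97X-D/def2-SVP//B3LYP-D3(BJ)/def2-SVP in the gas phase. Its second basis set gives a -58.5 kcal/mol reaction energy between the minima at the two ends of the path, in electronic energy at ωB97X-D/def2-TZVP//B3LYP-D3(BJ)/def2-SVP in the gas phase.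

Back to the saddle point, and to each level set against the geometry's own. What does the change of basis set alone do to the barrier? In electronic energy in the gas phase, the change from B3LYP-D3(BJ)/def2-SVP to B3LYP-D3(BJ)/6-31G(d)//B3LYP-D3(BJ)/def2-SVP moves the barrier, counted from the complex of the two partners, by 0.3 kcal/mol: the two values count as about the same. What does the second functional do? In electronic energy in the gas phase, the change from B3LYP-D3(BJ)/def2-SVP to M06-2X/6-31G(d)//B3LYP-D3(BJ)/def2-SVP raises the barrier, counted from the complex of the two partners, by 2.5 kcal/mol. And the third functional on the starting basis set? In electronic energy in the gas phase, the change from B3LYP-D3(BJ)/def2-SVP to ωB97X-D/def2-SVP//B3LYP-D3(BJ)/def2-SVP raises the barrier, counted from the complex of the two partners, by 1.9 kcal/mol. And the third functional on its second basis set? In electronic energy in the gas phase, the change from B3LYP-D3(BJ)/def2-SVP to ωB97X-D/def2-TZVP//B3LYP-D3(BJ)/def2-SVP raises the barrier, counted from the complex of the two partners, by 3.9 kcal/mol.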